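`O[CH2:6][NH:5][CH:9]=[O:1]`

Student: What does it do to the barrier if the hydrogen on C9 is swapped for a methyl group?

Start with the structures as drawn. The hydrogen member is `[O:1]=[CH:9][NH:5][CH2:6]O`, the methyl member `C[C:9](=[O:1])[NH:5][CH2:6]O`. In each, N5 carries a hydroxymethyl group whose carbon is C6, and N5 is joined to the carbonyl carbon C9, which bears O1. The step, written out for the hydrogen member, is `O[CH2:6][NH:5][CH:9]=[O:1]>>[H]/[N:5]=[CH:9]/[O:1][CH2:6]O`. C6-N5 breaks and C6-O1 forms, so the hydroxymethyl group moves from nitrogen to oxygen. The reacting atoms form a ring of four atoms at the transition state. C9 keeps all its neighbours; it sits between N5 and O1, next to the two atoms that exchange C6. The varied group stands on C9, one atom away from each end of the shift, while C6 and its hydroxyl group are the same in both members.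

From the structures alone, the forecaster reasoned that a methyl group would push electron density toward O1. It thought that O1 should then bond to C6 more readily. The forecaster expected the methyl group also to stabilise the carbon-nitrogen double bond growing at C9. It assumed that the reactant would benefit too, so that the two gains should partly cancel. The forecaster therefore expected the methyl member to have the slightly lower barrier.

A word on conventions: energies are given in electronic energy at ωB97M-V/def2-TZVP//B3LYP-D3(BJ)/def2-SVP in the gas phase, unless something else is named, and a barrier is counted from the minimum at the reactant end of the path. On the order of the two barriers, the blind forecast that the methyl member would have the lower barrier does not hold: the barrier in electronic energy above the minimum at the reactant end of the path at ωB97M-V/def2-TZVP//B3LYP-D3(BJ)/def2-SVP in the gas phase for the hydrogen member, 64.2 kcal/mol, is lower than that for the methyl member, 66.1 kcal/mol. Put as a difference, the barrier in electronic energy above the minimum at the reactant end of the path at ωB97M-V/def2-TZVP//B3LYP-D3(BJ)/def2-SVP in the gas phase of the methyl member lies 1.9 kcal/mol above that of the hydrogen member. The blind forecast of 1.5 kcal/mol for the gap by which the methyl member would lie below the other, both barriers taken in electronic energy above the minimum at the reactant end of the path at ωB97M-V/def2-TZVP//B3LYP-D3(BJ)/def2-SVP in the gas phase, came out 3.4 kcal/mol too large.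

Now the two transition states, one bond at a time; charges are IAO charges and bond orders are Wiberg bond orders in the IAO basis, at B3LYP-D3(BJ)/def2-SVP. Take the breaking bond against the forming one. In the calculation, C6-N5 is further along than C6-O1 at the transition state of the hydrogen member, and C6-N5 is further along than C6-O1 at the transition state of the methyl member. As for the place along the path, the transition state is central in both members. For the other descriptors, the two members are about the same in the mean share of their change in bond order that the two forming and breaking bonds have made, the charge on C6, the charge on N5, the charge on O1 and the synchronicity, all at the transition state. Where the step ends comes next: the reaction energy in electronic energy between the minima at the two ends of the path at ωB97M-V/def2-TZVP//B3LYP-D3(BJ)/def2-SVP in the gas phase for the hydrogen member, 17.4 kcal/mol, and that for the methyl member, 18.1 kcal/mol, are about the same. Finally, the geometry's own level: the computed path shows a barrier of 62.2 kcal/mol in electronic energy above the minimum at the reactant end of the path at B3LYP-D3(BJ)/def2-SVP in the gas phase for the hydrogen member, and beside it stands a barrier of 64.2 kcal/mol in electronic energy above the minimum at the reactant end of the path at B3LYP-D3(BJ)/def2-SVP in the gas phase for the methyl member.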